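`N#Cc1cccc(/[CH:1]=[CH:6]/[O:2][CH2:9][C:4]#[CH:5])c1>>N#Cc1cccc([C@@H:1]([CH:5]=[C:4]=[CH2:9])[CH:6]=[O:2])c1`

`c1ccc(O/[CH:1]=[CH:6]/[O:2][CH2:9][C:4]#[CH:5])cc1>>c1ccc(O[C@@H:1]([CH:5]=[C:4]=[CH2:9])[CH:6]=[O:2])cc1`

As drawn, from left to right, either reaction is a propargyl Claisen-type [3,3]-sigmatropic rearrangement to an allene.

The single change between the two structures is the group on C1, an atom that gains a bond in the reaction. The 3-cyanophenyl member carries a benzene ring there, joined to C1 through a ring carbon, with a cyano group at the ring position meta to that link. The phenoxy member carries a phenoxy group, joined to C1 through its own oxygen atom. All the other atoms of the two reactants are alike. Each reactant is a propargyl vinyl ether: C1 is double-bonded to C6, C6 is bonded to O2, O2 to the methylene carbon C9, and C9 to C4, which is triple-bonded to the terminal carbon C5. These six atoms make up one chain. In both reactions C1-C5 forms, joining the two ends of that chain, and O2-C9 breaks. C6-O2 rises to a double bond, C1-C6 drops to a single bond, C9-C4 rises to a double bond and C4-C5 drops to a double bond. Each product is an aldehyde with C6 as its carbonyl carbon and O2 as its oxygen. C1, a stereocentre in the product, bears a hydrogen, the changed group and an allene running from C5 through C4 to the methylene end C9.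

Every barrier below is an electronic energy at B3LYP-D3(BJ)/def2-SVP; a gap is called only where it is larger than 1.0 kcal/mol; both members' barriers are counted from the reactant at its lowest located minimum; both media use one set of geometries, optimised in the gas phase.

In the gas phase the calculation gives 27.1 kcal/mol for the 3-cyanophenyl member and 24.0 kcal/mol for the phenoxy member; the gap is 3.1 kcal/mol, and the lower barrier is the phenoxy member's.

In a conductor-like polarizable continuum model of acetonitrile one finds a barrier of 28.0 kcal/mol for the 3-cyanophenyl member and of 24.8 kcal/mol for the phenoxy member: the two lie 3.2 kcal/mol apart, and the phenoxy member has the lower barrier.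

From the gas phase to the conductor-like model of acetonitrile the 3-cyanophenyl member's barrier moves by +0.9 kcal/mol and the phenoxy member's by +0.8 kcal/mol; with its sign, as the phenoxy member's barrier less the 3-cyanophenyl member's, the gap reads -3.1 kcal/mol and then -3.2 kcal/mol: a move of 0.1 kcal/mol.

With 79 pairs of 54 reactions of this class counted, the sizes of the moves have these medians: 0.5 kcal/mol for a barrier, 0.4 kcal/mol for a gap; for eight of ten gaps the move is 0.7 kcal/mol or less; the order that is called in the gas phase, in 64 pairs, stands in the conductor-like model of acetonitrile in 62, is turned round in none and is too close to call in 2; this pair is one of those counted.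

If a further pair of this class is in question, take the gap in the gas phase as the estimate of the gap in the conductor-like model of acetonitrile, usually to within 0.7 kcal/mol; against a gap's 0.4 kcal/mol, a barrier's own median move is 0.5 kcal/mol: more, but not twice as much; how true the continuum model is lies outside these numbers.

This pair's gap moves by 0.1 kcal/mol, within the allowance of 0.7 kcal/mol; the pair's order holds: the phenoxy member has the lower barrier in the gas phase and in the conductor-like model of acetonitrile.

How often such an estimate holds was counted on some computed cases of the class; for further cases it may hold less often.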